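Look at the two partners as drawn, before you think about any energy. The diene is `Cl[C:2]1=[CH:9][CH:11]=[CH:5]C1`: a five-membered ring with a chlorine on its end carbon C2, a hydrogen on its other end carbon C5, and a methylene group joining those two ends. The dienophile is `O=C1C=C(Br)C(=O)[CH:6]=[CH:4]1`, a six-membered ring with two carbonyl groups and a bromine. What does it offer the diene? Two carbon-carbon double bonds. One is C4-C6, with a hydrogen on each carbon and a carbonyl group next to each. The same molecule, labelled for its other double bond, is `O=C1C=CC(=O)[CH:3]=[C:10]1Br`: there C10 bears the bromine and C3 a hydrogen, again with a carbonyl group beside each carbon.

Whichever double bond reacts, two new bonds form at C2 and C5, that double bond (C4-C6 or C3-C10), C2-C9 and C11-C5 drop to single bonds, and C9-C11 rises to a double bond. So how many ways are there? Eight, and each goes by its path number. Path 2 forms C2-C4 and C5-C6, and it is exo. Path 6 forms C2-C10 and C5-C3, and it is exo too. Path 1 forms the bonds of path 2 and is endo. Path 3 forms C2-C6 and C5-C4 and is endo. Path 8 forms C2-C3 and C5-C10 and is exo. Path 5 forms the bonds of path 6 and is endo, path 4 those of path 3 and is exo, and path 7 those of path 8 and is endo.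

What would you guess from the structures alone? The forecaster reasoned that the brominated bond would be the poorer partner, because a new bond must form there at a carbon already bearing a halogen. It expected the barriers of the paths on C4-C6 to lie below those of the paths on C3-C10. The forecaster assumed that the endo path of each pair would lie below its exo partner. The forecaster reasoned that chlorine would push lone-pair density through the diene and make C5 the more nucleophilic end. It judged that C4 would be the more electrophilic carbon of its bond, so paths 3 and 4 should edge out paths 1 and 2. The forecaster argued that C2 beside C10 would set the two halogens against each other, so paths 7 and 8 should come before paths 5 and 6.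

Now the energies. Unless something else is named, barriers are counted from the separated molecules and given in electronic energy, in the gas phase, at ωB97M-V/def2-TZVP//B3LYP-D3(BJ)/def2-SVP. The blind forecast that the barriers would rise in the order path 3, path 1, path 4, path 2, path 7, path 5, path 8 and path 6 does not hold: in rising order of the barrier in electronic energy above the separated molecules at ωB97M-V/def2-TZVP//B3LYP-D3(BJ)/def2-SVP in the gas phase: path 3, 8.0 kcal/mol, and path 1, 8.2 kcal/mol, about the same; path 5, 10.4 kcal/mol, and path 7, 10.4 kcal/mol, about the same; path 4, 12.2 kcal/mol, and path 2, 12.4 kcal/mol, about the same; path 6, 13.6 kcal/mol; path 8, 14.9 kcal/mol. The eight barriers cover a range of 6.9 kcal/mol between the lowest and the highest value of the barrier in electronic energy above the separated molecules at ωB97M-V/def2-TZVP//B3LYP-D3(BJ)/def2-SVP in the gas phase in the series. Take paths 3 and 1, both endo and both on C4-C6: the barrier in electronic energy above the separated molecules at ωB97M-V/def2-TZVP//B3LYP-D3(BJ)/def2-SVP in the gas phase of path 1 and that of path 3 lie 0.2 kcal/mol apart, which counts as about the same. Path 3 and path 1 lie too close to name a winner.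

Now the transition states, one path at a time. By bond order is meant the Wiberg bond order in the IAO basis, by charge the IAO charge, at B3LYP-D3(BJ)/def2-SVP. Start with path 2: the transition state of path 2 is central, and the two forming bonds have made 40% of their change in bond order on average at the transition state of path 2. Its structure has a synchronicity of 0.91 at the transition state of path 2. Path 6 gives you something to compare: the transition state of path 6 is early, and C5-C3 is further along than C2-C10 at the transition state of path 6. There you find a synchronicity of 0.57 at the transition state of path 6. Back on C4-C6, C5-C6 and C2-C4 are about equally far along at the transition state of path 1, and the structure shows a synchronicity of 0.94 at the transition state of path 1. Path 3 has a synchronicity of 0.89 at the transition state of path 3, and the transition state of path 3 is central. Path 8 returns to C3-C10: at the transition state of path 8, C5-C10 and C2-C3 are about equally far along, with a synchronicity of 0.96 at the transition state of path 8. What about path 5, the endo partner of path 6? The transition state of path 5 is early, and at the transition state of path 5, C2-C10 is less advanced than C5-C3. Its structure has a synchronicity of 0.62 at the transition state of path 5. Path 4 shows a synchronicity of 0.86 at the transition state of path 4, and the transition state of path 4 is central. That leaves path 7: C2-C3 and C5-C10 are about equally far along at the transition state of path 7, with a synchronicity of 1.00 at the transition state of path 7.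

Now the two sides of the reaction. Path 6 comes to a reaction energy of -24.0 kcal/mol in electronic energy between the separate, relaxed molecules of the two sides at ωB97M-V/def2-TZVP//B3LYP-D3(BJ)/def2-SVP in the gas phase on path 6. Path 3 comes to a reaction energy of -28.3 kcal/mol in electronic energy between the separate, relaxed molecules of the two sides at ωB97M-V/def2-TZVP//B3LYP-D3(BJ)/def2-SVP in the gas phase on path 3. Path 7 comes to a reaction energy of -28.4 kcal/mol in electronic energy between the separate, relaxed molecules of the two sides at ωB97M-V/def2-TZVP//B3LYP-D3(BJ)/def2-SVP in the gas phase on path 7. Does the reaction energy go along with the barrier here?

Among the eight paths, in fifteen of the sixteen pairs that differ in both, the lower barrier in electronic energy above the separated molecules at ωB97M-V/def2-TZVP//B3LYP-D3(BJ)/def2-SVP in the gas phase goes with the lower reaction energy between the separate, relaxed molecules of the two sides, in the other one with the higher; in nine further pairs the barrier differs though the reaction energy does not.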